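`O=[C:8]=[C:2](Cl)Cl.O=[C:9]=[C:4](Cl)Cl`

On seeing the two structures, the forecaster reasoned that the natural first contact would join the chlorine-bearing carbon of one molecule to the carbonyl carbon of the other. It thought the two chlorines on each end carbon would pull electron density away and make the carbonyl carbon a good acceptor. The chlorine-bearing carbon was thought to carry the nucleophilic character.

Before going on, the drawing itself. Partner A is `O=C=C(Cl)Cl`, which bears C2 and C8, and partner B is `O=C=C(Cl)Cl`, which bears C4 and C9. C8 and C9 are the carbonyl carbons, each double-bonded to an oxygen, and C2 and C4 each carry two chlorines. The new bonds are C2-C9 and C8-C4. C2-C8 drops to a single bond, and so does C4-C9. The product is a four-membered ring with two ketone carbons opposite each other and two chlorines on each of the other two ring atoms. Both carbon-oxygen double bonds stay.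

Now the rest of the forecast. The forecaster expected the two new bonds to form very unevenly. It reasoned that one would have a length near that of a single bond at the saddle point, and that the other would still be long and would close only beyond it. The forecaster assumed that identical partners would make the two bonds equivalent by symmetry, and that the computation would simply pick the short one. The forecaster pictured C2-C9 as the short bond and C8-C4 as the long one. The forecaster reasoned that the chlorines would stabilise the charge separation of such an uneven closure. That should put the barrier below that of the parent compound without chlorines. The forecaster concluded that the transition state would be central, with one bond largely made and the other hardly begun.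

On to the geometry. The optimised structure has a C2-C9 distance of 1.92 Å at the transition state. The forecast of 2.00 Å for C2-C9 was 0.08 Å too long, which counts as a hit. The other new bond comes in at a C8-C4 distance of 2.97 Å. The forecast of 2.60 Å for C8-C4 was 0.37 Å too short. For scale, the ring of the product has a C2-C9 distance of 1.56 Å at the product end of the path and a C8-C4 distance of 1.56 Å. At the saddle point C2-C9 is thus longer than the near-single-bond length that the forecaster had described in words.

How far have the bonds come by that point? By bond order is meant the Wiberg bond order in the IAO basis, by charge the IAO charge, at B3LYP-D3(BJ)/def2-SVP. In the calculation the two new bonds show a C2-C9 bond order of 0.46 at the transition state and a C8-C4 bond order of 0.04. The two carbon-carbon bonds that each partner brings stand at a C2-C8 bond order of 1.27 and a C4-C9 bond order of 1.51. C2-C9 has made 51% of its change in bond order, and C8-C4 has made 4% of its change in bond order. The two forming bonds have made 28% of their change in bond order on average. The blind forecast that the transition state would be central does not hold: the transition state is early. On the shape of the path, the path runs in two stages through a single transition state, with no minimum between them. Along the path C8-C4 lags behind C2-C9.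

What happens to the charge across the pair? Two atoms are worth a look, the ends of the bond that has moved. C2 carries -0.24 e on C2 at the reactant end of the path and -0.15 e on C2 at the transition state. C9 carries 0.41 e on C9 at the reactant end of the path and 0.29 e on C9 at the transition state. Over the whole molecules, partner A has given up 0.31 e of charge at the transition state, and partner B has taken up 0.31 e of charge at the transition state. A look at the frontier orbitals: partner A has the HOMO of partner A at -6.5 eV at B3LYP-D3(BJ)/def2-SVP and the LUMO of partner A at -2.6 eV at B3LYP-D3(BJ)/def2-SVP. The gap from the HOMO of partner A to the LUMO of partner B at B3LYP-D3(BJ)/def2-SVP, 3.9 eV, and the gap from the HOMO of partner B to the LUMO of partner A at B3LYP-D3(BJ)/def2-SVP, 3.9 eV, are about the same.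

Time for energies. Barriers are counted from the complex of the two partners; unless something else is named they are given in enthalpy, in the gas phase, at ωB97M-V/def2-TZVP//B3LYP-D3(BJ)/def2-SVP. What does it cost to distort the partners into their transition-state shapes, and what comes back? The 11.2 kcal/mol of electronic energy to distort partner A, the 20.6 kcal/mol of electronic energy to distort partner B and the electronic interaction energy of -24.0 kcal/mol between them add up to the barrier of 7.8 kcal/mol in electronic energy above the separated molecules at B3LYP-D3(BJ)/def2-SVP in the gas phase. Between the two partners, the electronic distortion energy of partner A at B3LYP-D3(BJ)/def2-SVP in the gas phase, 11.2 kcal/mol, is smaller than that of partner B, 20.6 kcal/mol. For the step as a whole, the computed figure is a -34.4 kcal/mol reaction energy in enthalpy between the minima at the two ends of the path at ωB97M-V/def2-TZVP//B3LYP-D3(BJ)/def2-SVP in the gas phase. Last, the height of the saddle point: the calculation gives a 16.4 kcal/mol barrier in enthalpy above the complex of the two partners at ωB97M-V/def2-TZVP//B3LYP-D3(BJ)/def2-SVP in the gas phase. The blind forecast of 22.0 kcal/mol for the barrier in enthalpy above the complex of the two partners at ωB97M-V/def2-TZVP//B3LYP-D3(BJ)/def2-SVP in the gas phase was 5.6 kcal/mol too high.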